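The ring of atoms in which the bonds change is read from the reaction as drawn: `C[CH:4]=[N+:6]=[N-:2].CN(c1ccccc1)[C:3]#[N:5]>>CN(c1ccccc1)[C:3]1=[N:5][N:2]=[N:6][C@H:4]1C`. The step drawn here, read from left to right, is a 1,3-dipolar cycloaddition of a diazo compound to a nitrile.

Which atoms make up that ring? At the saddle point it has five: C4, N6 and N2 from the diazo compound `CC=[N+]=[N-]`, and C3 and N5 from the nitrile `CN(C#N)c1ccccc1`.

What does each molecule bring? The diazo compound is a chain of three atoms, C4, N6 and N2. C4 bears a methyl group and one hydrogen and is doubly bonded to N6. N6 carries a formal positive charge, and the end atom N2 carries a formal negative charge. The nitrile has a triple bond between C3 and N5, and N5 is an end atom with nothing else on it. C3 bears an unlabelled amine nitrogen, which carries a methyl group and a phenyl ring.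

Which bonds change? Two bonds form, C4-C3 and N2-N5, so each end of the chain joins one end of the nitrile, carbon to carbon and nitrogen to nitrogen. C4-N6 drops to a single bond. C3-N5 drops to a double bond. N6-N2 is drawn as a double bond on both sides of the arrow. No bond breaks.

What is new in the product? It is a neutral five-membered ring with no formal charges, in which three nitrogens stand in a row between two carbons. C3 now bears the ring atoms and the amine nitrogen with its methyl group and phenyl ring. C4 bears its methyl group and hydrogen and is a stereocentre, drawn with one configuration.

Counted from the separated molecules; in this class two molecules meet at the saddle point; all at B3LYP-D3(BJ)/def2-SVP in the gas phase, the geometries and harmonic frequencies too. Zero-point energy is what a molecule's vibrations keep at absolute zero; a barrier takes in its change from starting point to saddle point. This reaction's barrier: 16.1 kcal/mol in electronic energy, 17.3 kcal/mol with zero-point energy; the correction is +1.2 kcal/mol. In the 47 reactions counted for this class the median correction is +1.4 kcal/mol, four in five from +0.9 kcal/mol to +1.8 kcal/mol. For a further reaction of the class: its electronic barrier plus 1.4 kcal/mol, margin 0.5 kcal/mol: enough in at least four of five counted reactions. 16.1 kcal/mol plus 1.4 kcal/mol makes 17.5 kcal/mol; computed: 17.3 kcal/mol; the gap, 0.2 kcal/mol, lies inside the margin.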